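What happens when `[CH3:7][CH:8]=[O:3]` meets `C[C:2]([NH2:1])=[O:5]`: which bonds can change, and how high are the barriers?

Start with what the drawings show. In `C[CH:8]=[O:3]` the carbon C8 carries a methyl group, a hydrogen and the doubly bonded oxygen O3; in channel 2 that methyl carbon gets the label C7. In `C[C:2](=O)[NH2:1]` the carbon C2 carries a methyl group, the amino nitrogen N1 and a doubly bonded oxygen; in channel 2 that oxygen gets the label O5.

These two molecules can combine in two ways. Channel 1 is drawn as `C[CH:8]=[O:3].C[C:2](=O)[NH2:1]>>C[C@H:8]([O:3][C:2](C)=O)[NH2:1]`. Here N1-C8 forms, C2-O3 forms, C2-N1 breaks and C8-O3 drops to a single bond. Channel 2 is drawn as `C[C:2](N)=[O:5].O=[CH:8][CH3:7]>>C[C:2](N)([O:5][CH:8]=O)[CH3:7]`. Here C2-C7 forms, C8-O5 forms, C7-C8 breaks and C2-O5 drops to a single bond. In each channel the reacting atoms form a ring of four atoms at the transition state: N1, C8, O3 and C2 in channel 1, and C2, C7, C8 and O5 in channel 2.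

What would one expect from these drawings alone? The forecaster reasoned that every bond made or broken in channel 1 involved a heteroatom. It thought that the nitrogen would be a decent nucleophile toward the aldehyde carbon, which is probably mistaken, as an amide nitrogen is only weakly nucleophilic. It also thought that the acyl carbon would be the natural electrophile for the oxygen. The forecaster expected that the polar amide bond C2-N1 would break with help from a tetrahedral arrangement at the acyl carbon. For channel 2 the forecaster judged that a methyl group would be a poor migrating group. It argued that the carbon-carbon bond C7-C8 would be strong and nonpolar. It reasoned that neither the amino group nor the oxygen could delocalise the charge on the migrating carbon. The forecaster expected that channel 1 would have the lower barrier, and it guessed a size for the gap.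

The level is B3LYP-D3/TZVP in the gas phase and the energies are given in electronic energy, unless something else is named; a barrier is counted from the separate reactants, each as the data set optimised it on its own. The energies are the RGD1 data set's own, at B3LYP-D3/TZVP; the set assigned each saddle point to its reaction with a trained classifier and reports no path followed from any of them at a DFT level; bond orders and charges are ours, at B3LYP-D3(BJ)/def2-SVP on the data set's geometries.

On the two barriers: the blind forecast that channel 1 would have the lower barrier holds: the barrier in electronic energy at B3LYP-D3/TZVP in the gas phase (above the separate reactants, each as the data set optimised it on its own) on channel 1, 37.9 kcal/mol, is lower than that on channel 2, 66.3 kcal/mol. The blind forecast of 28.0 kcal/mol for the gap by which channel 1 would lie below the other, both barriers taken in electronic energy at B3LYP-D3/TZVP in the gas phase (above the separate reactants, each as the data set optimised it on its own), came out 0.4 kcal/mol too small, which counts as a hit.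

Now look at the two saddle points themselves. The bond orders are of Wiberg's kind, in the IAO basis, at B3LYP-D3(BJ)/def2-SVP on the data set's geometries.

Take channel 1. The saddle point shows 1.61 Å for N1-C8 and 2.01 Å for C2-O3 and 1.62 Å for C2-N1 at the transition state of channel 1. The three forming and breaking bonds have made 46% of their change in bond order on average. At the transition state of channel 1, N1-C8 is further along than C2-O3, and at the transition state of channel 1, N1-C8 is further along than C2-N1.

Turn to channel 2. Its saddle point shows 2.25 Å for C2-C7 and 1.56 Å for C8-O5 and 2.07 Å for C7-C8 at the transition state of channel 2. The three forming and breaking bonds have made 49% of their change in bond order on average. At the transition state of channel 2, C8-O5 is further along than C2-C7, and at the transition state of channel 2, C7-C8 and C8-O5 are about equally far along.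

What can be said of the outcome? The barrier in electronic energy at B3LYP-D3/TZVP in the gas phase (above the separate reactants, each as the data set optimised it on its own) of channel 2 lies 28.4 kcal/mol above that of channel 1. No winner is named among these channels: the data set holds further channels from this reactant that are not told here.

Next, the product side. Channel 1 has `CC(=O)O[C@@H](C)N` as its product, and channel 2 has `CC(C)(N)OC=O`. For the two sides of each channel, the calculation finds that the reaction energy in electronic energy at B3LYP-D3/TZVP in the gas phase (between the molecules of the two sides, each as the data set optimised it on its own) on channel 1, -8.0 kcal/mol, is lower than that on channel 2, -2.7 kcal/mol.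

Last, what sets the two transition states apart? Where does each saddle point sit between reactants and product? The transition state is central in both channels. How far have the three bonds come on average? The mean share of their change in bond order that the three forming and breaking bonds have made at the transition state of channel 1, 46%, and that at the transition state of channel 2, 49%, are about the same. And how evenly have they come? The synchronicity at the transition state of channel 2, 0.81, is larger than that at the transition state of channel 1, 0.73.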